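`[CH2:4]=[CH:6][CH:9]=[CH2:5].C[N:1]=[O:3]>>C[N:1]1[CH2:4][CH:6]=[CH:9][CH2:5][O:3]1`

`CC(=O)/[CH:4]=[CH:6]/[CH:9]=[CH2:5].C[N:1]=[O:3]>>CC(=O)[C@@H:4]1[CH:6]=[CH:9][CH2:5][O:3][N:1]1C`

The two reactions drawn here belong to one class: read from left to right, each is a hetero-Diels-Alder reaction of a diene with a heterodienophile.

The single change between the two structures is the group on C4: the hydrogen member has a hydrogen there and the acetyl member an acetyl group. The diene of the hydrogen member is butadiene, with methylene ends at C4 and C5 and inner carbons C6 and C9. The diene of the acetyl member has the same four-carbon chain, with an acetyl group in place of one hydrogen on C4 and its carbonyl carbon bonded directly to C4. The partner in both reactions is nitrosomethane, with a methyl group on N1, which is double-bonded to O3. In each reaction two bonds form, C4-N1 and C5-O3, and no bond breaks. C4-C6 and C9-C5 drop to single bonds, C6-C9 rises to a double bond, and N1-O3 drops to a single bond. The acetyl group sits directly on C4, an atom that gains a new bond. Both products are six-membered rings of N1, C4, C6, C9, C5 and O3, with a methyl group on N1. In the product of the hydrogen member C4 is a methylene group; in the product of the acetyl member C4 is a stereocentre that carries the acetyl group.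

Every barrier below is an electronic energy in the gas phase; two barriers that lie 1.0 kcal/mol or less apart count as too close to call; both levels are asked on one set of geometries, optimised at B3LYP-D3(BJ)/def2-SVP; both members' barriers are counted from the separated molecules. For the hydrogen member the barrier at B3LYP/def2-SVP is 10.4 kcal/mol, for the acetyl member it is 11.7 kcal/mol: the two lie 1.3 kcal/mol apart, and the hydrogen member has the lower barrier. The hydrogen member comes to a barrier of 4.5 kcal/mol at B3LYP-D3(BJ)/def2-SVP, the acetyl member to one of 4.3 kcal/mol: the two lie 0.2 kcal/mol apart, too close to call. From B3LYP/def2-SVP to B3LYP-D3(BJ)/def2-SVP the hydrogen member's barrier moves by -5.9 kcal/mol and the acetyl member's by -7.4 kcal/mol; taken as the acetyl member's barrier less the hydrogen member's, the gap is +1.3 kcal/mol at B3LYP/def2-SVP and -0.2 kcal/mol at B3LYP-D3(BJ)/def2-SVP, a move of 1.5 kcal/mol. Over 509 counted pairs, made of 516 reactions of this class, a gap moves by 0.3 kcal/mol in the median where a barrier moves by 7.2 kcal/mol (sizes alone), and by 0.8 kcal/mol or less in eight pairs of ten; of the 349 pairs whose gap is called at B3LYP/def2-SVP, the order is kept at B3LYP-D3(BJ)/def2-SVP by 322, turned round by 2 and too close to call for 25; this pair is one of those counted. When a further pair of the class is taken up, the gap at B3LYP-D3(BJ)/def2-SVP is usually found within 0.8 kcal/mol of the gap at B3LYP/def2-SVP; a single barrier is another matter: its median move, 7.2 kcal/mol, is at least twice the gap's, 0.3 kcal/mol; these numbers are on the change of level alone, not on how true either level is. This pair's gap moves by 1.5 kcal/mol, beyond the 0.8 kcal/mol that eight of ten keep; the pair's order, called at B3LYP/def2-SVP, comes too close to call at B3LYP-D3(BJ)/def2-SVP.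

How often such an estimate holds was counted on some computed cases of the class; for further cases it may hold less often.

Outside that comparison, on the same geometries, the more reliable ωB97M-V/def2-TZVP gives barriers of 13.8 kcal/mol for the hydrogen member and 13.9 kcal/mol for the acetyl member.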